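`O=[c:8]1[o:7][n:6][c:4](-[c:3]2ccc(F)cc2)[o:2]1>>O=[C:8]=[O:7].Fc1cc[c:3]([N:6]=[C:4]=[O:2])cc1`

`O=[c:8]1[o:7][n:6][c:4](-[c:3]2ccccn2)[o:2]1>>O=[C:8]=[O:7].c1cc[c:3]([N:6]=[C:4]=[O:2])nc1`

The two reactions shown share their class: either one, taken from left to right as drawn, is a loss of carbon dioxide from a dioxazolone to an isocyanate (the Lossen type).

The single change between the two structures is the group on C4: the 4-fluorophenyl member carries a 4-fluorophenyl ring there, the 2-pyridyl member a 2-pyridyl ring. On the left-hand side of each reaction stands one dioxazolone, a five-membered ring of C4, O2, C8, O7 and N6, with an exocyclic carbonyl oxygen on C8. On the right-hand side stand two molecules: carbon dioxide, which holds C8 and O7, and an isocyanate, which holds C3, N6, C4 and O2. In both members the right-hand side has a new bond, C3-N6. C3-C4 is lost, N6-O7 is lost and C8-O2 is lost. C4-O2 rises to a double bond, and O7-C8 rises to a double bond. The changed group is bound through its ring atom C3, to C4 on the left-hand side and to N6 on the right-hand side, so C3 is itself an atom whose bonds change. In the 2-pyridyl member the ring nitrogen is bonded to C3, next to that atom on each side. In the 4-fluorophenyl member the fluorine stands on the ring carbon para to C3, further off on each side.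

A difference of 1.0 kcal/mol or less is too close to call; above that, the lower reaction energy is the more negative or less positive one; for both members the reaction energy is taken between the separate, relaxed molecules of the two sides, right-hand side less left-hand side; structures are not part of the comparison: reactants and products are the gas-phase ones in both media; the reaction energies compared are electronic ones, from the single level B3LYP-D3(BJ)/def2-SVP. The 4-fluorophenyl member's reaction energy in the gas phase amounts to -40.4 kcal/mol, the 2-pyridyl member's to -47.1 kcal/mol: the 2-pyridyl member is lower in reaction energy by 6.7 kcal/mol. In a conductor-like polarizable continuum model of toluene, -39.9 kcal/mol is computed as the reaction energy of the 4-fluorophenyl member, -45.9 kcal/mol as that of the 2-pyridyl member: the 2-pyridyl member is lower in reaction energy by 6.0 kcal/mol. Run the 2-pyridyl member's reaction forwards and the 4-fluorophenyl member's backwards, on paper: the energy of that exchange is the 2-pyridyl member's reaction energy less the 4-fluorophenyl member's. As the medium changes, the 4-fluorophenyl member's reaction energy shifts by +0.5 kcal/mol, the 2-pyridyl member's by +1.2 kcal/mol; that takes the difference from -6.7 kcal/mol to -6.0 kcal/mol: a change of 0.7 kcal/mol. The count for this class covers 269 pairs built from 190 reactions: the median sizes are 0.6 kcal/mol for the shift of a reaction energy and 0.1 kcal/mol for the change of a difference; in eight pairs out of ten the change stays at 0.3 kcal/mol or less; for the 104 pairs that can be ranked in the gas phase, the ranking in the conductor-like model of toluene is the same in 100, reversed in none and too close to call in 4; this pair is part of that count. On a further pair from this class, estimate the difference in the conductor-like model of toluene by the one in the gas phase; eight times out of ten the two lie within 0.3 kcal/mol; the ranking is kept in 100 of 104 ranked pairs; the 0.1 kcal/mol of a difference compares with 0.6 kcal/mol for a reaction energy on its own: at least double; what is measured is the change of medium, not the error of the continuum model. Held against that rule, this pair's difference changes by 0.7 kcal/mol, outside the rule's 0.3 kcal/mol; the ranking is the same both times: the 2-pyridyl member lies lower in the gas phase and in the conductor-like model of toluene.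

How often such an estimate holds was counted on some computed cases of the class; for further cases it may hold less often.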